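Question: how high is the barrier for the transfer of two hydrogen atoms from `CCC` to `NC=O`, and by how much does the number move when the level of theory changes?

Answer. Start from the structures as drawn. In `N[CH:2]=[O:8]` the carbon C2 bears an amino group and one hydrogen, and it is joined to O8 by a double bond. In `C[CH2:1][CH3:3]` the carbon C1 bears a methyl group and the hydrogen H1, and its neighbour C3 is a methyl end that holds H3. The products are `N[CH2:2][OH:8]` and `C[CH:1]=[CH2:3]`. To get there, C2-H3 forms and O8-H1 forms, while H3-C3 breaks and H1-C1 breaks. C1-C3 rises to a double bond, and C2-O8 drops to a single bond. The two hydrogens leave neighbouring carbons and arrive at the two ends of the carbonyl group, and at the saddle point the reacting atoms C1, C3, H3, C2, O8 and H1 form a ring of six atoms.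

The saddle point and the minima on both sides were optimised at B3LYP-D3(BJ)/def2-SVP; every other level is a single point on those geometries. What does the climb cost, and what does each level give for it? For the convention, energies are given in electronic energy at B3LYP-D3(BJ)/def2-SVP in the gas phase, unless something else is named, and a barrier is counted from the separated molecules. The calculation gives a barrier of 61.5 kcal/mol in electronic energy above the separated molecules at B3LYP-D3(BJ)/def2-SVP in the gas phase. For the step as a whole it gives a reaction energy of 34.5 kcal/mol in electronic energy between the separate, relaxed molecules of the two sides at B3LYP-D3(BJ)/def2-SVP in the gas phase.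

What part does the dispersion term play in this functional? With the term left out, the calculation gives a barrier of 65.7 kcal/mol in electronic energy above the separated molecules at B3LYP/def2-SVP//B3LYP-D3(BJ)/def2-SVP in the gas phase. As the calculation has it, at B3LYP-D3(BJ)/def2-SVP, in electronic energy, the D3(BJ) dispersion term lowers the barrier, counted from the separated molecules, by 4.2 kcal/mol. The same level gives a reaction energy of 34.4 kcal/mol in electronic energy between the separate, relaxed molecules of the two sides at B3LYP/def2-SVP//B3LYP-D3(BJ)/def2-SVP in the gas phase.

Now the other functional, with its own basis set. Here the calculation gives a barrier of 65.9 kcal/mol in electronic energy above the separated molecules at M06-2X/def2-TZVP//B3LYP-D3(BJ)/def2-SVP in the gas phase, and beside it stands a reaction energy of 28.5 kcal/mol in electronic energy between the separate, relaxed molecules of the two sides at M06-2X/def2-TZVP//B3LYP-D3(BJ)/def2-SVP in the gas phase. According to the calculation, going from B3LYP-D3(BJ)/def2-SVP to M06-2X/def2-TZVP//B3LYP-D3(BJ)/def2-SVP, in electronic energy in the gas phase, raises the barrier, counted from the separated molecules, by 4.4 kcal/mol.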